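`C=C/[CH:1]=[N+:2](/C)[O-:6].FC[C:8]#[CH:9]>>C=C[C@@H:1]1[N:2](C)[O:6][CH:9]=[C:8]1CF`

`C/[N+:2]([O-:6])=[CH:1]/C1CC1.FC[C:8]#[CH:9]>>C[N:2]1[O:6][CH:9]=[C:8](CF)[C@@H:1]1C1CC1`

The two reactions shown share their class: either one, taken from left to right as drawn, is a 1,3-dipolar cycloaddition of a nitrone to an alkyne.

Same in the vinyl member and the cyclopropyl member: the alkyne on the left-hand side, with its fluoromethyl group on C8 and a hydrogen on C9, and the nitrone unit C1, N2, O6, with a methyl group on N2. So each left-hand side is two molecules, a nitrone and that alkyne. Each right-hand side is one molecule, built on a five-membered ring of C1, N2, O6, C9 and C8. New on the right-hand side, for both members: C1-C8 forms and O6-C9 forms. Gone from the left-hand side: the double bond C1-N2, which drops to a single bond, and the triple bond C8-C9, which is a double bond on the right. The formal plus charge on N2 and the formal minus charge on O6 are gone too. The one changed group is the substituent on C1: vinyl in the vinyl member, cyclopropyl in the cyclopropyl member. On both sides it sits directly on C1, an atom whose bonds change: the nitrone carbon on the left, the ring carbon between N2 and C8 on the right. The vinyl group is attached through a carbon of its double bond, the cyclopropyl group through one carbon of its three-membered ring.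

Structures are not part of the comparison: reactants and products are the gas-phase ones in both media; either member's reaction energy is a difference between the separate, relaxed molecules of the two sides: right-hand side less left-hand side; the four reaction energies are electronic energies, computed at B3LYP-D3(BJ)/def2-SVP; reaction energies are ranked with their signs, the more negative being the lower, and not ranked at 1.0 kcal/mol or less apart.

The vinyl member has a reaction energy of -46.1 kcal/mol in the gas phase, the cyclopropyl member one of -52.7 kcal/mol; the two differ by 6.6 kcal/mol, with the cyclopropyl member the lower.

Taken in a conductor-like polarizable continuum model of toluene, the reaction energy is -43.2 kcal/mol in the vinyl member's case and -49.3 kcal/mol in the cyclopropyl member's; the difference comes to 6.1 kcal/mol, and the lower value belongs to the cyclopropyl member.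

The cyclopropyl member's reaction energy less the vinyl member's equals the energy of an exchange on paper, in which the cyclopropyl member's reaction runs forwards and the vinyl member's backwards.

As the medium changes, the vinyl member's reaction energy shifts by +2.9 kcal/mol, the cyclopropyl member's by +3.4 kcal/mol; the difference between the two changes by 0.5 kcal/mol, from -6.6 kcal/mol to -6.1 kcal/mol.

Within the class (301 counted pairs from 307 reactions), the median sizes are 2.9 kcal/mol for the shift of a reaction energy and 0.2 kcal/mol for the change of a difference; in eight pairs out of ten the change stays at 0.5 kcal/mol or less; 193 pairs can be ranked in the gas phase, and in the conductor-like model of toluene the ranking is unchanged in 183, reversed in none and lost, as too close, in 10; this pair was itself counted.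

For a pair of the class that was not counted, no correction is applied: the difference in the gas phase is taken over in the conductor-like model of toluene, and eight times out of ten that misses by 0.5 kcal/mol or less; the lower member stays the lower in 183 of 193 pairs that can be ranked; single reaction energies are shifted at least twice as much, 2.9 kcal/mol against 0.2 kcal/mol in the median; whether the continuum model is right in itself, these counts do not say.

The rule, applied to this pair, misses by 0.5 kcal/mol, within the 0.5 kcal/mol allowed; the cyclopropyl member stays the lower member, in the gas phase and in the conductor-like model of toluene.

How often such an estimate holds was counted on some computed cases of the class; for further cases it may hold less often.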